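`O=c1o[cH:9][cH:8][cH:6][cH:5]1.O=[N+]([O-])[CH:7]=[CH2:1]>>O=C1O[C@H:9]2[CH:8]=[CH:6][C@@H:5]1[C@H:7]([N+](=O)[O-])[CH2:1]2`

`O=c1o[cH:9][cH:8][cH:6][cH:5]1.Cc1ccc([CH:7]=[CH2:1])cc1>>Cc1ccc([C@H:7]2[C@@H:5]3C(=O)O[C@@H:9]([CH:8]=[CH:6]3)[CH2:1]2)cc1`

One class holds both reactions shown: taken from left to right as drawn, either one is a Diels-Alder reaction of a 2-pyrone with an alkene.

The nitro member and the 4-methylphenyl member share the pyrone, `O=c1o[cH:9][cH:8][cH:6][cH:5]1`, and the labels of the reacting atoms. On the left-hand side of each reaction stand two separate molecules: this pyrone and an alkene with a C7-C1 double bond, whose C1 end is a methylene group. In the nitro member the alkene is `O=[N+]([O-])[CH:7]=[CH2:1]`; in the 4-methylphenyl member it is `Cc1ccc([CH:7]=[CH2:1])cc1`. On the right-hand side stands one molecule, `O=C1O[C@H:9]2[CH:8]=[CH:6][C@@H:5]1[C@H:7]([N+](=O)[O-])[CH2:1]2` in the nitro member and `Cc1ccc([C@H:7]2[C@@H:5]3C(=O)O[C@@H:9]([CH:8]=[CH:6]3)[CH2:1]2)cc1` in the 4-methylphenyl member. It has two bonds that the left-hand side lacks, C5-C7 and C9-C1, each joining a carbon of the pyrone to a carbon of the alkene. What is gone are double bonds: C7-C1 drops to a single bond, as do C5-C6 and C8-C9, while C6-C8 rises to a double bond. On the right-hand side the carbonyl carbon and the ring oxygen form a bridge between C5 and C9. The one group that is changed stands on C7, on each side an atom whose bonds change: a nitro group, bonded through its nitrogen, in the nitro member; a 4-methylphenyl group, bonded through a ring carbon, in the 4-methylphenyl member. The methyl group of the latter lies further off, on the ring carbon opposite the one bonded to C7. On the right-hand side C7, with its group, is bonded to C5 and to C1.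

Lower means more negative or less positive, and a lower member is named only where the two differ by more than 1.0 kcal/mol; the four reaction energies are electronic energies, computed at B3LYP-D3(BJ)/def2-SVP; the structures of reactants and products were optimised once, in the gas phase, and both media use them; for both members the reaction energy is taken between the separate, relaxed molecules of the two sides, right-hand side less left-hand side. In the gas phase, -27.8 kcal/mol is computed as the reaction energy of the nitro member, -23.3 kcal/mol as that of the 4-methylphenyl member: a difference of 4.5 kcal/mol, and the nitro member lies lower. The nitro member's reaction energy in a conductor-like polarizable continuum model of toluene amounts to -27.0 kcal/mol, the 4-methylphenyl member's to -22.8 kcal/mol: a difference of 4.2 kcal/mol, and the nitro member lies lower. The 4-methylphenyl member's reaction energy less the nitro member's equals the energy of an exchange on paper, in which the 4-methylphenyl member's reaction runs forwards and the nitro member's backwards. As the medium changes, the nitro member's reaction energy shifts by +0.8 kcal/mol, the 4-methylphenyl member's by +0.5 kcal/mol; with its sign, the difference is +4.5 kcal/mol before and +4.2 kcal/mol after the change, 0.3 kcal/mol apart. The count for this class covers 178 pairs built from 125 reactions: one reaction energy shifts by 0.5 kcal/mol and a pair's difference by 0.2 kcal/mol (median sizes); in eight pairs out of ten the difference changes by 0.4 kcal/mol at most; a lower member can be named in the gas phase in 124 pairs: in the conductor-like model of toluene the same member is lower in 120, the other in none, and the call is too close in 4; this pair is part of that count. In the case of one more pair from this class, the difference in the gas phase serves as the estimate in the conductor-like model of toluene, to within 0.4 kcal/mol eight times out of ten; the lower member stays the lower in 120 of 124 pairs that can be ranked; for a single reaction energy the median shift is 0.5 kcal/mol, two times the difference's 0.2 kcal/mol or more; whether the continuum model is right in itself, these counts do not say. Carried over unchanged, this pair's difference would be off by 0.3 kcal/mol, within the 0.4 kcal/mol allowed; the ranking is the same both times: the nitro member lies lower in the gas phase and in the conductor-like model of toluene.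

How often such an estimate holds was counted on some computed cases of the class; for further cases it may hold less often.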